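Which bonds have to be made and broken in `CC(=O)[N-:8][N+:1](C)=[CH2:2].COC(=O)C[C:7]#[CH:4]>>COC(=O)C[C:7]1=[CH:4][CH2:2][N:1](C)[N:8]1C(C)=O`? Read the labels, and you find two new bonds: C2-C4 and N8-C7. C2-N1 drops to a single bond. And C4-C7? You see it drawn triple in `[CH:4]#[C:7]CC(=O)OC` and double in `COC(=O)C[C:7]1=[CH:4][CH2:2][N:1](C)[N:8]1C(C)=O`. Now look at the three-atom unit N8, N1, C2 in `[CH2:2]=[N+:1](C)[N-:8]C(C)=O`. C2 is a methylene end on N1, N1 carries a methyl group and the positive charge, and N8 carries an acetyl group and the negative charge. On the other partner, C4 bears a hydrogen and C7 bears the side chain with the ester group. C2 joins C4 and N8 joins C7, so a ring closes through C7, C4, C2, N1 and N8, five atoms as drawn.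

As drawn, from left to right, this step is a 1,3-dipolar cycloaddition of an azomethine imine to an alkyne.

Where does the geometry come from? The saddle point and the minima on both sides were optimised at B3LYP-D3(BJ)/def2-SVP, and each other level you meet in this case is a single point on those geometries. That leaves you two questions. What does going to another level do to the barrier? And how high is the barrier at each level? Keep one convention in mind from here on: unless something else is named, barriers are counted from the separated molecules and given in electronic energy, in the gas phase, at B3LYP-D3(BJ)/def2-SVP.

Begin with the level that shares its basis set with the geometry's own level: set against B3LYP-D3(BJ)/def2-SVP, B3LYP/def2-SVP//B3LYP-D3(BJ)/def2-SVP raises the barrier, counted from the separated molecules, by 11.5 kcal/mol; both barriers are in electronic energy in the gas phase. Now take the level with another basis set: set against B3LYP-D3(BJ)/def2-SVP, B3LYP-D3(BJ)/6-31G(d)//B3LYP-D3(BJ)/def2-SVP moves the barrier, counted from the separated molecules, by 0.8 kcal/mol: the two values count as about the same; both barriers are in electronic energy in the gas phase.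

And the barriers themselves? In the calculation, on the geometries optimised at B3LYP-D3(BJ)/def2-SVP, the saddle point's and those of the minima on both sides, the barrier in electronic energy above the separated molecules in the gas phase comes to 4.2 kcal/mol at B3LYP-D3(BJ)/def2-SVP, 15.7 kcal/mol at B3LYP/def2-SVP and 3.4 kcal/mol at B3LYP-D3(BJ)/6-31G(d).

What about the two ends of the step, the separate molecules on each side? At the geometry's own level, the calculation gives a -68.2 kcal/mol reaction energy between the separate, relaxed molecules of the two sides, in electronic energy at B3LYP-D3(BJ)/def2-SVP in the gas phase. Keep the basis set and change the level as before, and you have a -58.8 kcal/mol reaction energy between the separate, relaxed molecules of the two sides, in electronic energy at B3LYP/def2-SVP//B3LYP-D3(BJ)/def2-SVP in the gas phase. The level with another basis set brings a -68.0 kcal/mol reaction energy between the separate, relaxed molecules of the two sides, in electronic energy at B3LYP-D3(BJ)/6-31G(d)//B3LYP-D3(BJ)/def2-SVP in the gas phase. Outside that comparison, ωB97M-V/def2-TZVP, which benchmarks usually find more accurate, gives this step a barrier of 11.7 kcal/mol on the same geometries. ωB97M-V/def2-TZVP also gives this step a reaction energy of -66.5 kcal/mol, though there it is not clearly the better level.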